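`C/[N:8]=[N+:5](\C)[N-:1]c1cccc(F)c1.Br[C:6]#[CH:2]`

A methyl group sits on N8 and a second methyl group on N5 of `C/[N:8]=[N+:5](\C)[N-:1]c1cccc(F)c1`, and a meta-fluorophenyl group sits on N1; in `Br[C:6]#[CH:2]`, C6 carries a bromine atom and C2 a hydrogen atom. The product as drawn is `C[N:8]1[N:5](C)[N:1](c2cccc(F)c2)[CH:2]=[C:6]1Br`. As drawn, from left to right, this step is a 1,3-dipolar cycloaddition of an azimine to an alkyne.

The azimine is an open chain of three nitrogen atoms with N5 at its centre. N5 is joined to N8 by a double bond and to N1 by a single bond; N5 bears the formal positive charge and N1 the formal negative charge. The alkyne has its triple bond between C6 and C2, and C2 is the terminal carbon. Two bonds form, each running from an end of the nitrogen chain to a carbon of the alkyne. N8-C6 links the nitrogen with the methyl group to the carbon with the bromine atom. N1-C2 links the nitrogen with the aryl group to the carbon with the hydrogen atom. N8-N5 drops to a single bond, and C6-C2 becomes a double bond. N8 has two bonded neighbours in the azimine, its methyl carbon and N5, and three in the product; N1 likewise goes from two neighbours to three. The product has a five-membered ring of N8, N5, N1, C2 and C6, whose one double bond lies between C2 and C6. It carries no formal charges.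

As its zero a barrier has the separated molecules; all barriers rest on electronic energies from B3LYP-D3(BJ)/def2-SVP; the geometries are those optimised in the gas phase, and a solvent model enters by single-point energies on them. This step's barrier is 13.6 kcal/mol in a conductor-like polarizable continuum model of acetonitrile and 12.4 kcal/mol in the SMD (solvation model based on density) continuum model of acetonitrile, and the shift is -1.2 kcal/mol. Among the steps counted for the class, 418 in all, the shifts centre on a median of -1.0 kcal/mol, with eight of ten inside -1.5 kcal/mol to -0.5 kcal/mol; this step, itself counted, lies within that span. As for a further step of this class, take 1.0 kcal/mol off the value in the conductor-like model of acetonitrile, and the result estimates that step's barrier in the SMD model of acetonitrile; the margin that goes with the estimate is 0.5 kcal/mol (so far does the span reach from its median); the margin takes up the spread of the shift: how near a continuum model comes to a real solvent is another matter. On the present step 13.6 kcal/mol less 1.0 kcal/mol comes out at 12.6 kcal/mol; the barrier computed in the SMD model of acetonitrile is 12.4 kcal/mol; the gap, 0.2 kcal/mol, lies inside the margin; without the 1.0 kcal/mol of the rule the gap is 1.2 kcal/mol.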